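Notes on one step. Bonds to make and break in `C=[C:6](C)[N+:8](C)(C)[O-:2].C=[CH2:7]>>C=[CH:7][C:6](=C)C.C[N:8](C)[OH:2]`: C6-C7 forms and O2-H7 forms, while N8-C6 breaks and H7-C7 breaks, all in the same step.

Reading the left side: C6 carries a methylene end, a methyl group and N8. N8 carries two methyl groups and O2, and it has the positive formal charge; O2 has the negative one. The partner is ethylene, with H7 on C7. Reading the right side: C6 keeps its methylene end and its methyl group, and it is bonded to C7 where it was bonded to N8. The former H7 is on O2. The nitrogen-oxygen bond is there on both sides, N8 keeps its two methyl groups, and both products are neutral.

Now the geometries. The saddle point and the minima on both sides were optimised at B3LYP-D3(BJ)/def2-SVP, and every other level here is a single point on those geometries. How far does the barrier of this one saddle point differ from level to level? Which way does each shift go? And what becomes of the reaction energy?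

The level is B3LYP-D3(BJ)/def2-SVP in the gas phase and the energies are given in electronic energy, unless something else is named; a barrier is counted from the separated molecules.

Shifts come first, one level at a time. Start on the same basis set: going from B3LYP-D3(BJ)/def2-SVP to B3LYP/def2-SVP//B3LYP-D3(BJ)/def2-SVP, in electronic energy in the gas phase, raises the barrier, counted from the separated molecules, by 6.7 kcal/mol. Then the other basis set, one functional after the other. In the calculation, going from B3LYP-D3(BJ)/def2-SVP to M06-2X/def2-TZVP//B3LYP-D3(BJ)/def2-SVP, in electronic energy in the gas phase, raises the barrier, counted from the separated molecules, by 7.6 kcal/mol. For the remaining level, going from B3LYP-D3(BJ)/def2-SVP to ωB97M-V/def2-TZVP//B3LYP-D3(BJ)/def2-SVP, in electronic energy in the gas phase, raises the barrier, counted from the separated molecules, by 9.1 kcal/mol.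

Now the barriers themselves, in the same order. The starting point, at the geometry's own level, is a barrier of 34.9 kcal/mol in electronic energy above the separated molecules at B3LYP-D3(BJ)/def2-SVP in the gas phase. The first single point comes out with a barrier of 41.6 kcal/mol in electronic energy above the separated molecules at B3LYP/def2-SVP//B3LYP-D3(BJ)/def2-SVP in the gas phase. The second gives a barrier of 42.5 kcal/mol in electronic energy above the separated molecules at M06-2X/def2-TZVP//B3LYP-D3(BJ)/def2-SVP in the gas phase. For the third, the calculation has a barrier of 44.0 kcal/mol in electronic energy above the separated molecules at ωB97M-V/def2-TZVP//B3LYP-D3(BJ)/def2-SVP in the gas phase.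

Last, the two sides of the equation as whole molecules, in the same order again. The geometry's own level gives a -30.5 kcal/mol reaction energy in electronic energy between the separate, relaxed molecules of the two sides at B3LYP-D3(BJ)/def2-SVP in the gas phase. Next on the list is a -33.1 kcal/mol reaction energy in electronic energy between the separate, relaxed molecules of the two sides at B3LYP/def2-SVP//B3LYP-D3(BJ)/def2-SVP in the gas phase. The second single point yields a -26.8 kcal/mol reaction energy in electronic energy between the separate, relaxed molecules of the two sides at M06-2X/def2-TZVP//B3LYP-D3(BJ)/def2-SVP in the gas phase. The third yields a -27.1 kcal/mol reaction energy in electronic energy between the separate, relaxed molecules of the two sides at ωB97M-V/def2-TZVP//B3LYP-D3(BJ)/def2-SVP in the gas phase.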